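`C/[CH:1]=[N+:2]1\CCC(=O)[N-:6]1.[CH2:9]=[O:8]`

Two bonds have to be made, C1-C9 and N6-O8, and as drawn none is broken outright: `C/[CH:1]=[N+:2]1\CCC(=O)[N-:6]1.[CH2:9]=[O:8]>>C[C@@H:1]1[N:2]2CCC(=O)[N:6]2[O:8][CH2:9]1`. C1-N2 drops to a single bond. C9-O8 drops to a single bond.

On the left stands `C/[CH:1]=[N+:2]1\CCC(=O)[N-:6]1`. C1 carries the methyl group and one hydrogen and is doubly bonded to N2, which bears the positive formal charge. N6 is joined directly to N2 and to a carbonyl carbon, and it bears the negative formal charge. The ring of this partner has five members: two nitrogen atoms, two methylene groups and a carbonyl carbon. The other partner, `[CH2:9]=[O:8]`, offers C9 and O8, joined by a double bond. C1 meets C9 and N6 meets O8, so the atoms C1, N2, N6, O8 and C9 close a new ring in `C[C@H]1CON2C(=O)CCN12`, which carries no formal charge. As drawn, from left to right, this step is a 1,3-dipolar cycloaddition of an azomethine imine to a carbonyl group. This way round is one of two ways in which these two partners could add; calculation alone does not settle which way such partners take in an experiment.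

To follow these atoms, the numbers need a convention: energies are given in electronic energy at B3LYP-D3(BJ)/def2-SVP in the gas phase and a barrier is counted from the complex of the two partners, unless something else is named. For the bonds, by bond order is meant the Wiberg bond order in the IAO basis, by charge the IAO charge. How far apart do C1 and C9 stand, and N6 and O8, close to the start of the stretch in which the bonds change? The point at 1% of the stretch of the path in which the bonds change has an electronic energy at B3LYP-D3(BJ)/def2-SVP in the gas phase of 8.1 kcal/mol above the complex of the two partners, with 2.68 Å for C1-C9 (bond order 0.06), 2.68 Å for N6-O8 (0.03).

Where along that stretch does the transition state lie? 61% of the stretch of the path in which the bonds change lies before the transition state. The bonds themselves give a second measure of its place. Judged by how far the bond changes have come at the transition state, 52% on average (under 40% early, over 60% late), the transition state is central; the per cent of the stretch says where it lies on the way, which is another measure. Of the path as a whole, the path runs in one stage.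

How high does the transition state stand? The calculation finds a barrier of 21.6 kcal/mol in electronic energy above the complex of the two partners at B3LYP-D3(BJ)/def2-SVP in the gas phase. Beside it stands a barrier of 23.8 kcal/mol in electronic energy above the complex of the two partners at ωB97M-V/def2-TZVP//B3LYP-D3(BJ)/def2-SVP in the gas phase.

Now the two new bonds: do C1-C9 and N6-O8 change together or one after the other? Along the path N6-O8 lags behind C1-C9. Each new bond can be placed on the stretch by its own midpoint. C1-C9 reaches half of its change at 52% of the stretch of the path in which the bonds change, and N6-O8 reaches half of its change at 73% of that stretch. At the transition state, C1-C9 is further along than N6-O8.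

What do C1-C9 and N6-O8 look like at a point beyond the transition state? The point at 75% of the stretch of the path in which the bonds change has an electronic energy at B3LYP-D3(BJ)/def2-SVP in the gas phase of 21.1 kcal/mol above the complex of the two partners, with 1.65 Å for C1-C9 (bond order 0.82), 2.00 Å for N6-O8 (0.43). From the point at 75% of that stretch the energy has 2.8 kcal/mol yet to fall to the minimum at the product end of the path. Next comes a reaction energy of 18.3 kcal/mol in electronic energy between the minima at the two ends of the path at B3LYP-D3(BJ)/def2-SVP in the gas phase.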